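The drawing has neutral partners on the left and ions on the right: `C1C[N:5]([C@@H]2[C@H](C1)CCCC2)CCCNC(=O)c1c(O)ccc(Cl)c1.[CH3:2][Br:1]>>O=C(NCCC[N@@+:5]1([CH3:2])CCC[C@@H]2CCCC[C@@H]21)c1cc(Cl)ccc1O.[Br-:1]`. The forecaster's first thought was that making ions from neutral partners should be expensive. The step is an SN2 attack on an alkyl halide by a tertiary amine.

In the substrate, N5 is the ring nitrogen of a fused ring system, and a chain of three carbons joins it to an amide nitrogen. The bromomethane brings C2, bonded to Br1. N5-C2 forms and C2-Br1 breaks. In the product, N5 bears four carbons and a positive charge, and Br1 is a bromide ion.

The forecaster expected bromide to leave well and the trialkylamine to attack strongly, and it reasoned that both features should lower the barrier. The forecaster judged that the ring-junction carbon and the propyl chain at N5 should make the attack dearer. It thought the small methyl group should keep that cost minor. The forecaster reasoned that the amide hydrogen might reach back toward the departing bromide. The three-carbon tether should manage that only with some effort, so the forecaster expected partial help, perhaps enough to offset the cost at N5. The forecaster pictured a transition state with the carbon-bromine bond stretched a good deal and the new nitrogen-carbon bond fairly short. The forecaster concluded with a figure for the barrier and a length for each of the two changing bonds.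

OrbMol v2 (a neural network potential) provided both geometries and energies. Values are gas-phase electronic energy, measured from the partners' complex, except where stated.

The climb comes out as a 19.2 kcal/mol barrier. The blind guess of 18.0 kcal/mol for the barrier lay 1.2 kcal/mol too low. The path was followed from a single starting conformer.

Now the saddle point itself. The charges and the Wiberg bond orders were computed with GFN2-xTB. The substrate has given up charge at the saddle point, and the bromomethane has taken up charge at the transition state. The two changing bonds there carry an N5-C2 bond order of 0.31 in the transition state beside a C2-Br1 bond order of 0.62.

For the new bond, the calculation finds N5-C2 at 1.50 Å at the path's product end and an N5-C2 distance of 2.09 Å in the transition state. The guess of 2.05 Å for N5-C2 lay 0.04 Å too short.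

The bond to bromine shows C2-Br1 of length 1.95 Å at the start of the path and a C2-Br1 distance of 2.38 Å at the saddle point. The guess of 2.45 Å for C2-Br1 turned out 0.07 Å too long. The potential stands in for ωB97M-V with def2-TZVPD.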